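Bonds to make and break in `C[Si](C)(C)O[C@@H:1]([O:5][CH:7]=[CH2:2])[CH:9]=[CH2:4]>>C[Si](C)(C)O/[CH:1]=[CH:9]\[CH2:4][CH2:2][CH:7]=[O:5]`: C2-C4 has to form and O5-C1 has to break. Those two are the only bonds that appear or vanish; the other four labelled bonds change order.

Start with the reactant, `[CH2:2]=[CH:7][O:5][C@@H:1]([CH:9]=[CH2:4])O[Si](C)(C)C`. C1 is a carbon carrying four different things: a hydrogen, the oxygen of the trimethylsilyloxy group, O5 and C9. O5 links C1 to a vinyl group, C7 and C2, with C2 as its methylene end. C9 and C4 make a second vinyl group on C1, with C4 as its methylene end. Note for later: this is an allyl vinyl ether skeleton with the silyloxy group on the allylic carbon.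

Now walk the chain: C2, C7, O5, C1, C9, C4. That is a line of six atoms with a double bond at each end, and its two end atoms are the two methylene carbons that have to bond. Bookkeeping for the new bond: C2-C7 drops to a single bond and C9-C4 drops to a single bond. Bookkeeping for the broken one: C7-O5 rises to a double bond and C1-C9 rises to a double bond. Three bonding pairs go in and three come out, all in the same step.

Read the product, `C[Si](C)(C)O/[CH:1]=[CH:9]\[CH2:4][CH2:2][CH:7]=[O:5]`, along the same atoms. C7 is now an aldehyde carbon with O5 as its carbonyl oxygen, C2 and C4 are two linked methylene groups, and C1 and C9 are an alkene pair. The silyloxy oxygen stays on C1, and as drawn it stands cis to C4 across C1-C9. C1 is a stereocentre in the reactant and an alkene carbon in the product. The trimethylsilyl group and its oxygen keep all their bonds.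

At the saddle point the reacting atoms C1, O5, C7, C2, C4 and C9 form a ring of six atoms, a chair.

No structure was relaxed in a solvent: each number there rests on single points at the gas-phase geometries and is set against the gas phase; energies are electronic, at B3LYP-D3(BJ)/def2-SVP, the barrier counted from the minimum at the reactant end of the path; 0.5 kcal/mol or less counts as about the same. The calculation gives a barrier of 23.4 kcal/mol in the gas phase. With the conductor-like model, acetonitrile lowers the barrier by 1.7 kcal/mol; toluene lowers it by 0.9 kcal/mol. With SMD, acetonitrile lowers the barrier by 1.5 kcal/mol; toluene lowers it by 0.9 kcal/mol. For each solvent the two continuum models, the conductor-like one and SMD, give barriers within 0.5 kcal/mol of each other. By charge is meant the IAO charge. As drawn, the labelled atoms are the carbons C1, C2, C4, C7 and C9 and the oxygen O5, and at them C2-C4 forms, O5-C1 breaks, C7-O5 and C1-C9 each rise to a double bond, and C2-C7 and C9-C4 each drop to a single bond. Signs aside, the labelled atoms bear about as much charge at the transition state as at the reactant end of the path. Take 100 steps computed alike whose labelled atoms bear about as much charge, signs aside, at the transition state: acetonitrile in the conductor-like model lowers the barrier in 51 of them, leaves it about the same in 33 and raises it in 16; this step is among the 51 with the lower barrier; in SMD acetonitrile lowers this step's barrier.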